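In `CS[c:4]1[cH:2][cH:9][cH:7]o1` a five-membered ring holds one oxygen; its neighbour C4 bears the methylthio group, and the other neighbour of the oxygen, C7, bears only hydrogen. In `[CH2:1]=[CH:3]C(N)=O` the methylene end C1 is joined to C3, which carries the primary amide group. Two bonds form, C4-C1 and C7-C3. C4 becomes a bridgehead without hydrogen, and the product `CS[C@:4]12[CH:2]=[CH:9][C@H:7](O1)[C@@H:3](C(N)=O)[CH2:1]2` keeps the oxygen as a bridge between C4 and C7. At the endo transition state the reacting atoms make up a ring of six.

The forecaster reasoned that the ring gives up its cyclic stabilisation on addition and that the amide activates the alkene only weakly. It thought that the sulfur substituent would close the frontier gap somewhat, and it expected this help to leave the climb demanding. For the reaction energy the forecaster argued that the same loss of stabilisation should offset the trade of two pi bonds for two sigma bonds, so the release of energy was expected to be mild.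

One convention comes ahead of the energies: what follows is electronic energy at ωB97M-V/def2-TZVP on geometries from B3LYP-D3(BJ)/def2-SVP in the gas phase wherever nothing else is named, with each barrier counted from the separated molecules. The saddle point then has a barrier in electronic energy above the separated molecules at ωB97M-V/def2-TZVP//B3LYP-D3(BJ)/def2-SVP in the gas phase that comes to 18.7 kcal/mol. The blind forecast of 21.0 kcal/mol for the barrier in electronic energy above the separated molecules at ωB97M-V/def2-TZVP//B3LYP-D3(BJ)/def2-SVP in the gas phase lies 2.3 kcal/mol over the calculated value. For the product side the calculation finds a -15.5 kcal/mol reaction energy in electronic energy between the separate, relaxed molecules of the two sides at ωB97M-V/def2-TZVP//B3LYP-D3(BJ)/def2-SVP in the gas phase. On that quantity, the blind forecast of -8.0 kcal/mol for the reaction energy in electronic energy between the separate, relaxed molecules of the two sides at ωB97M-V/def2-TZVP//B3LYP-D3(BJ)/def2-SVP in the gas phase lies 7.5 kcal/mol over the calculated value.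

The same saddle point carries other numbers once the kind of energy changes. With vibrations at their ground level, going from electronic energy to electronic energy with zero-point energy at B3LYP-D3(BJ)/def2-SVP in the gas phase raises the barrier, counted from the separated molecules, by 1.4 kcal/mol. At the next stage, going from electronic energy to enthalpy at B3LYP-D3(BJ)/def2-SVP in the gas phase moves the barrier, counted from the separated molecules, by 0.6 kcal/mol, which counts as about the same. The free energy of activation is the difference in Gibbs energy between the transition state and the chosen starting point, thermal and entropic terms included. In its plainest form, going from electronic energy to free energy (harmonic, 1 atm) at B3LYP-D3(BJ)/def2-SVP in the gas phase raises the barrier, counted from the separated molecules, by 15.0 kcal/mol. Changing both the handling of soft vibrations and the standard state leads to a barrier in free energy (low modes after Grimme, 1 M) above the separated molecules at ωB97M-V/def2-TZVP//B3LYP-D3(BJ)/def2-SVP in the gas phase that comes to 32.3 kcal/mol.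

The starting point of the count remains. The two partners can first form a complex, and from there the step shows a barrier in electronic energy above the complex of the two partners at ωB97M-V/def2-TZVP//B3LYP-D3(BJ)/def2-SVP in the gas phase that comes to 22.4 kcal/mol.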